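`Cl[C:6]([CH:1]=[CH2:8])=[CH2:4].O=C1C=CC(=O)[CH:9]=[C:5]1F`

Six atoms make up the ring in which the bonds change, C8, C1, C6 and C4 from one molecule and C9 and C5 from the other: `Cl[C:6]([CH:1]=[CH2:8])=[CH2:4].O=C1C=CC(=O)[CH:9]=[C:5]1F>>O=C1C=CC(=O)[C@H:9]2[CH2:8][CH:1]=[C:6](Cl)[CH2:4][C@@:5]12F`. The step drawn here, read from left to right, is a Diels-Alder reaction. The diene `[CH2:8]=[CH:1][C:6](=[CH2:4])Cl` is an open chain of four carbons with double bonds C8-C1 and C6-C4. C8 and C4 are its two methylene ends, and a chlorine sits on the inner carbon C6. The dienophile `O=C1C=CC(=O)[C:5](F)=[CH:9]1` is a six-membered ring with two carbonyl groups, and its reacting double bond is C9-C5. C5 carries a fluorine and C9 carries a hydrogen. The product `O=C1C=CC(=O)[C@:5]2(F)[CH2:4][C:6](Cl)=[CH:1][CH2:8][C@H:9]12` is one molecule made of two fused six-membered rings. Two bonds are new on the product side: C8-C9 joins one methylene end to the hydrogen-bearing ring carbon, and C4-C5 joins the other methylene end to the fluorine-bearing ring carbon. No atom leaves: every atom of both reactants stands in the product. C8-C1, C6-C4 and C9-C5 each drop to a single bond. C1-C6 rises to a double bond, with the chlorine on its C6 end. C5 and C9 are the two stereocentres drawn in the product, and C5 has no hydrogen. In this class two molecules become one; geometries, harmonic frequencies and energies are all computed at B3LYP-D3(BJ)/def2-SVP in the gas phase; for both reaction energies the reactant side's energy is taken off the product side's: a difference between the separate, relaxed molecules of the two sides; each species counts as an ideal gas at 1 atm, 298.15 K. This step's reaction energy: -44.4 kcal/mol in electronic energy, -25.7 kcal/mol in free energy; the correction is +18.7 kcal/mol. Two molecules end as one, so free motion has turned into vibration: the entropy term alone comes to +15.1 kcal/mol; the rest of the correction, +3.6 kcal/mol, is zero-point energy and thermal enthalpy. Taking every class together, over 22,021 computed steps in which two molecules become one, none larger than 28 non-hydrogen atoms, the correction has a median of +18.1 kcal/mol, and four in five lie between +16.1 kcal/mol and +19.7 kcal/mol; a step of an unknown class can go by this: add 18.1 kcal/mol to its electronic reaction energy, give or take 2.0 kcal/mol. That margin comes from the classes counted, most of them cycloadditions, and does not hold for every class: many steps that join two molecules add only about 15 kcal/mol. The 4,078 steps counted for this class have their median correction at +18.9 kcal/mol, and four in five of the corrections lie between +17.3 kcal/mol and +19.7 kcal/mol; this step lies inside that range. The reaction energy in free energy of a further step of this class is estimated by its electronic reaction energy plus 18.9 kcal/mol, the margin being 1.6 kcal/mol, that range's farthest reach from its median; the two margins come from how far the corrections scatter; the error of the level itself is in neither. On this step, by the count of molecules alone, -44.4 kcal/mol plus 18.1 kcal/mol gives -26.3 kcal/mol, 0.6 kcal/mol from the computed -25.7 kcal/mol: inside the count's margin of 2.0 kcal/mol. By the class's median, -44.4 kcal/mol plus 18.9 kcal/mol, the estimate for this step is -25.5 kcal/mol: a gap of 0.2 kcal/mol to the computed -25.7 kcal/mol, inside the class's margin of 1.6 kcal/mol; here the class's rule comes nearer.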